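Three bonds have to change in `FC(F)(F)[C:5]#[CH:4].N#CCO[BH:3]OCC#N>>N#CCO[B:3](OCC#N)[C:5](C(F)(F)F)=[CH2:4]`: C5-B3 forms, C4-H3 forms and B3-H3 breaks.

As drawn, from left to right, this step is a hydroboration of an alkyne by a free monomeric borane, boron and hydrogen adding to one side over four centres.

Read the two sides the way you read a scheme before ordering reagents. On the left the alkyne is a terminal one: C4 carries its own hydrogen, and C5 carries the trifluoromethyl group. The borane has B3 bonded to H3 and to two oxygen atoms, and each oxygen leads through a methylene carbon to a cyano group. On the right, B3 is bonded to C5, the carbon that holds the trifluoromethyl group. The former H3 is bonded to C4, which now holds two hydrogens. Boron has three bonds on the left and three on the right: it swaps H3 for C5. C5-C4 is drawn as a triple bond on the left and as a double bond on the right. The cyano groups, the carbon-oxygen bonds and the three carbon-fluorine bonds look the same on both sides. Counting atoms, both partners go whole into the one product, with no by-product to deal with.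

Three things are open: the height of the climb, the place of the top on the path, and the energy of the whole step. For the numbers that come, unless something else is named, an energy here is an electronic energy at B3LYP-D3(BJ)/def2-SVP in the gas phase and a barrier is counted from the complex of the two partners. Likewise, bond orders are Wiberg bond orders in the IAO basis.

On the climb, the atoms to watch are B3, C5, C4 and H3: B3 has to take up C5 and hand H3 over to C4. 25% of the way along the stretch of the path in which the bonds change, the electronic energy at B3LYP-D3(BJ)/def2-SVP in the gas phase lies 30.2 kcal/mol above the complex of the two partners; C5-B3 measures 2.15 Å (bond order 0.24), C4-H3 measures 2.02 Å (0.04), B3-H3 measures 1.22 Å (0.85).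

Where does the transition state lie? The transition state lies at 44% of the stretch of the path in which the bonds change.

How high does the path go there? The climb comes out as a barrier of 36.0 kcal/mol at B3LYP-D3(BJ)/def2-SVP in the gas phase, in electronic energy, above the complex of the two partners. Right beside it stands a barrier of 37.2 kcal/mol at ωB97M-V/def2-TZVP//B3LYP-D3(BJ)/def2-SVP in the gas phase, in electronic energy, above the complex of the two partners.

How far have the three changing bonds come by then, counted in bond order? The three forming and breaking bonds have made 30% of their change in bond order at the transition state, on average: by that measure (under 40% early, over 60% late) it is early; where it lies on the way, in per cent of the stretch, is another measure. Along the path the bonds change in one stage.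

The atoms to look at next are C4, H3 and B3, with H3 on its way to C4. 74% of the way along the stretch of the path in which the bonds change, the electronic energy at B3LYP-D3(BJ)/def2-SVP in the gas phase lies 8.7 kcal/mol above the complex of the two partners; C5-B3 measures 1.67 Å (bond order 0.78), C4-H3 measures 1.16 Å (0.71), B3-H3 measures 1.55 Å (0.19). The path goes on beyond the point at 74% of that stretch: the energy there is still 58.6 kcal/mol above the minimum at the product end of the path. The calculation gives a reaction energy of -49.9 kcal/mol at B3LYP-D3(BJ)/def2-SVP in the gas phase, in electronic energy, between the minima at the two ends of the path.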